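What stands on the reacting atoms? In `F[C@@H:4]([O:6][CH:2]=[CH2:9])[CH:8]=[CH2:5]` the oxygen O6 links two pieces. On one side is the vinyl group C2 and C9, on the other the allyl unit C4, C8 and C5. C4 is the one ring atom with a substituent: it bears a fluorine atom and is a stereocentre. All the other reacting carbons bear hydrogen alone.

Which bonds must change? The reaction as drawn is `F[C@@H:4]([O:6][CH:2]=[CH2:9])[CH:8]=[CH2:5]>>F/[CH:4]=[CH:8]/[CH2:5][CH2:9][CH:2]=[O:6]`. C9-C5 forms and O6-C4 breaks. C2-O6 rises to a double bond and gives the aldehyde, and C4-C8 rises to a double bond that bears the fluorine. C9-C2 drops to a single bond, and C8-C5 drops to a single bond. The list of bonds is identical in all four paths.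

By which names do the paths go? The six reacting atoms form a ring at the transition state, and that ring is a chair or a boat. The new alkene comes out as `O=CCC/C=C/F` or as `O=CCC/C=C\F`. This gives the chair E-alkene path, the boat Z-alkene path, the chair Z-alkene path and the boat E-alkene path.

What would one expect from the structures alone? The forecaster reasoned that a chair keeps the two partial bonds staggered and that a boat brings the hydrogens on C2 and C8 against each other. Both chair paths should therefore lie below both boat paths. The forecaster thought that a pseudo-equatorial fluorine on C4 would lead to the E alkene and would avoid a contact with the hydrogen on C2. A pseudo-axial fluorine, leading to the Z alkene, was expected to carry an extra cost. The forecaster argued that the same logic would carry over to the boat, so that boat E should lie below boat Z.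

How high are the barriers? A word on the convention: what follows is electronic energy at ωB97M-V/def2-TZVP on geometries from B3LYP-D3(BJ)/def2-SVP in the gas phase wherever nothing else is named, with each barrier counted from the reactant at its lowest located minimum. On the ranking, the blind forecast that the barriers would rise in the order the chair E-alkene path, the chair Z-alkene path, the boat E-alkene path and the boat Z-alkene path does not hold: in rising order of the barrier in electronic energy above the reactant at its lowest located minimum at ωB97M-V/def2-TZVP//B3LYP-D3(BJ)/def2-SVP in the gas phase: the chair Z-alkene path, 35.3 kcal/mol, and the chair E-alkene path, 36.1 kcal/mol, about the same; the boat Z-alkene path, 39.5 kcal/mol; the boat E-alkene path, 41.0 kcal/mol.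

How far apart are the two chairs? In the calculation, the barrier in electronic energy above the reactant at its lowest located minimum at ωB97M-V/def2-TZVP//B3LYP-D3(BJ)/def2-SVP in the gas phase of the chair E-alkene path and that of the chair Z-alkene path lie 0.8 kcal/mol apart, which counts as about the same. As for the boats, the barrier in electronic energy above the reactant at its lowest located minimum at ωB97M-V/def2-TZVP//B3LYP-D3(BJ)/def2-SVP in the gas phase of the boat Z-alkene path lies 4.2 kcal/mol above that of the chair Z-alkene path, and the barrier in electronic energy above the reactant at its lowest located minimum at ωB97M-V/def2-TZVP//B3LYP-D3(BJ)/def2-SVP in the gas phase of the boat E-alkene path lies 5.7 kcal/mol above that of the chair Z-alkene path.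

How far have the two sigma bonds come at each saddle point? For what follows, bond orders are Wiberg bond orders in the IAO basis and charges are IAO charges, at B3LYP-D3(BJ)/def2-SVP. On the chair E-alkene path, C9-C5 has covered 32% of the way to its product bond order at the transition state of the chair E-alkene path, and O6-C4 has covered 58% of the way to its product bond order. On the boat Z-alkene path, C9-C5 has covered 33% of the way to its product bond order at the transition state of the boat Z-alkene path, and O6-C4 has covered 61% of the way to its product bond order. On the chair Z-alkene path, C9-C5 has covered 33% of the way to its product bond order at the transition state of the chair Z-alkene path, and O6-C4 has covered 57% of the way to its product bond order. On the boat E-alkene path, C9-C5 has covered 30% of the way to its product bond order at the transition state of the boat E-alkene path, and O6-C4 has covered 63% of the way to its product bond order. Along the reaction coordinate, the transition state is central in all four paths.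

What does each path release? The chair E-alkene path has a reaction energy on the chair E-alkene path of -12.3 kcal/mol in electronic energy between the separate, relaxed molecules of the two sides at ωB97M-V/def2-TZVP//B3LYP-D3(BJ)/def2-SVP in the gas phase. The chair Z-alkene path has a reaction energy on the chair Z-alkene path of -13.6 kcal/mol in electronic energy between the separate, relaxed molecules of the two sides at ωB97M-V/def2-TZVP//B3LYP-D3(BJ)/def2-SVP in the gas phase.

Which chair comes out on top? On the computed barriers, the chair Z-alkene path and the chair E-alkene path lie too close to name a winner.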